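`Cc1ccc([C:2]2=[CH:7][CH2:4][C:8](=[O:9])[CH2:6]2)cc1>>Cc1ccc([C:2]([CH:7]=[CH2:4])=[CH2:6])cc1.[C-:8]#[O+:9]`

`Cl[C:2]1=[CH:7][CH2:4][C:8](=[O:9])[CH2:6]1>>[O+:9]#[C-:8].Cl[C:2]([CH:7]=[CH2:4])=[CH2:6]`

The two reactions drawn here belong to one class: read from left to right, each is a cheletropic loss of carbon monoxide from a cyclic ketone to a diene.

The single change between the two structures is the group on C2: a 4-methylphenyl ring in the 4-methylphenyl member, a chlorine atom in the chloro member. Each reactant is a five-membered cyclic ketone whose ring runs from C2 through C7, C4, C8 and C6 back to C2. C8 is the carbonyl carbon and carries O9, C2 and C7 share the ring double bond, and C4 and C6 are the methylene carbons on either side of C8. In both members C4-C8 and C6-C8 break in the same step, and C8 departs with O9 as carbon monoxide. C8-O9 rises to a triple bond. C4-C7 and C2-C6 each rise to a double bond, and C7-C2 drops to a single bond. The changed group is bonded to C2, an end of neither breaking bond; C2 stands next to C6, and two bonds from C8. The 4-methylphenyl ring is joined to C2 through one of its ring carbons, with the methyl group para to that link, and the chlorine atom is bonded to C2 directly. The products are carbon monoxide and an open-chain diene, C6, C2, C7, C4, which carries the group on C2.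

No lower barrier is named where the two lie within 1.0 kcal/mol; the kind of energy and the medium stay the same throughout: electronic energy, in the gas phase; each structure is the one optimised at B3LYP-D3(BJ)/def2-SVP, whatever the level of its energy; for either member a barrier is the height above the reactant at its lowest located minimum.

The barriers at B3LYP/def2-SVP are 55.6 kcal/mol for the 4-methylphenyl member and 54.3 kcal/mol for the chloro member: the two lie 1.3 kcal/mol apart, and the chloro member has the lower barrier.

The 4-methylphenyl member's barrier stands at 54.6 kcal/mol and the chloro member's at 53.4 kcal/mol at B3LYP-D3(BJ)/def2-SVP; the chloro member's is the lower by 1.2 kcal/mol.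

From B3LYP/def2-SVP to B3LYP-D3(BJ)/def2-SVP the 4-methylphenyl member's barrier moves by -1.0 kcal/mol and the chloro member's by -0.9 kcal/mol; the gap between the two, counted as the chloro member's barrier less the 4-methylphenyl member's, changes from -1.3 kcal/mol to -1.2 kcal/mol, by 0.1 kcal/mol.

For the 320 pairs counted in this class, which 264 reactions make up, by size, the median move is 1.0 kcal/mol for a barrier and 0.3 kcal/mol for a gap, and eight gaps of ten move by 0.6 kcal/mol or less; where the gap is called at B3LYP/def2-SVP, in 129 pairs, the order holds at B3LYP-D3(BJ)/def2-SVP in 110, turns in none and is too close to call in 19; this pair is among those counted.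

As for a further pair of this class, the gap at B3LYP-D3(BJ)/def2-SVP is estimated as the gap at B3LYP/def2-SVP, plus or minus 0.6 kcal/mol in eight cases of ten; a single barrier is another matter: its median move, 1.0 kcal/mol, is at least twice the gap's, 0.3 kcal/mol; what is counted is what the change of level does to a pair's gap, not the error of either level.

This pair's gap moves by 0.1 kcal/mol, within the allowance of 0.6 kcal/mol; the chloro member has the lower barrier at B3LYP/def2-SVP and at B3LYP-D3(BJ)/def2-SVP alike: the order holds.

How often such an estimate holds was counted on some computed cases of the class; for further cases it may hold less often.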